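How far along its path does the saddle point lie when this bicyclic adduct gives up carbon dioxide, and does this step go with its class?

The bonds that matter in `C[C@:7]12[CH:2]=[CH:11][C@H:3]([O:5][C:9]1=O)[CH:10]=[C:1]2c1cccs1>>C[c:7]1[cH:2][cH:11][cH:3][cH:10][c:1]1-c1cccs1.O=[C:9]=[O:5]` are C7-C9 and C3-O5: both break, and no new bond forms between atoms that were apart. On the left stands a single bicyclic molecule. Its six-membered carbon ring runs C7, C2, C11, C3, C10, C1, and a bridge of two atoms, C9 and O5, spans that ring from C7 to C3. On the right stand two molecules: `Cc1ccccc1-c1cccs1`, a benzene ring with a methyl group and a thiophene ring on neighbouring carbons, and `O=C=O`, carbon dioxide.

As drawn, from left to right, this step is a retro-Diels-Alder loss of carbon dioxide from the bicyclic adduct of a 2-pyrone and an alkyne.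

Take the bridge atom by atom. C9 is a carbonyl carbon, joined to C7, to O5 and, by a double bond, to an oxygen outside the rings. O5 is joined to C9 and to C3. Once C7-C9 and C3-O5 are broken, C9 holds both its oxygens and nothing else, so these three atoms leave as one molecule, and O5-C9 rises to a double bond.

What remains is the six-membered ring. In the adduct, C7 and C3 are the two bridgeheads, and they separate the drawn double bonds C2-C11 and C1-C10 from each other. In the product the same ring is a benzene ring: C7-C2, C7-C1, C11-C3 and C3-C10 gain double-bond character, and C2-C11 and C1-C10 become benzene ring bonds as well.

Now for what the reacting atoms carry. C7 bears a methyl group, and its four bonds go to that methyl carbon, C2, C1 and C9. C3 bears a hydrogen, and its other bonds go to O5, C11 and C10. The two bridgeheads therefore differ: a methyl group on one, a hydrogen on the other. C1, next to C7, bears the thiophene ring, joined through the ring carbon beside sulfur. C2, C11 and C10 each bear one hydrogen. In the product, the methyl group on C7 and the thiophene ring on C1 stand side by side on the benzene ring.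

At B3LYP-D3(BJ)/def2-SVP in the gas phase: electronic energies, counted from the minimum at the reactant end of the path; a bond's progress is the share made of its change in Wiberg bond order between the path's two ends. This step's barrier is 13.7 kcal/mol and its reaction energy -52.7 kcal/mol. The saddle point has C7-C9 at 1.78 Å (bond order 0.63) and C3-O5 at 1.91 Å (bond order 0.45). At the saddle point the two breaking bonds have come 39% of their way on the mean; its class, 372 steps computed alike, has a median of 39%, with eight of ten from 36% to 41%: this step lies inside that span. Of these steps the half with a reaction energy of -53.4 kcal/mol or under has its saddle points at a median of 39%, the other half at 39%: within a point of each other: in this class the two halves do not part; this step is of the less downhill half. Taken class by class, 167 classes computed alike: the classes' saddle points lie at a median of 26% in the third with the most downhill median reaction energies (-107.9 kcal/mol to -35.0 kcal/mol), 39% in the middle third, 51% in the third at the uphill end (-7.8 kcal/mol to +38.4 kcal/mol); this step's class, at -53.4 kcal/mol, belongs to the first third; for related steps textbooks know this direction, the more downhill the earlier the saddle point, as the Hammond postulate. In 0 of every 100 steps of this step's class the bond that stands in C7-C9's place is further along at the saddle point than the one in C3-O5's, in 83 the other way round; in 17 the two are level or no call can be made; in this step C3-O5 is the further along. A next step of this step's class has 3 points to allow for around the class's median: eight of ten or more of its steps keep within that.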